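Which groups sit on the reacting atoms? They can be read from `O=C(C(F)(F)F)[C:4]([S:1][CH2:6][CH:9]=[CH2:5])=[CH2:3]>>O=C(C(F)(F)F)[C:4](=[S:1])[CH2:3][CH2:5][CH:9]=[CH2:6]`. C4 carries a trifluoroacetyl group, the methylene end C3 and the sulfur S1. S1 also carries an allyl chain, in which the methylene C6 is joined to C9, and C9 to the methylene end C5.

Which bonds change? C3-C5 forms and S1-C6 breaks. C4-S1 rises to a double bond, and so does C6-C9. C3-C4 drops to a single bond, and so does C9-C5. At the saddle point the reacting atoms form a ring of six atoms, in a chair. As drawn, from left to right, this step is a Claisen-type [3,3]-sigmatropic rearrangement of an allyl vinyl or allyl aryl ether, sulfide or amine.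

What should the barrier and the energy balance look like from the structures alone? The forecaster reasoned that sulfur should form a weak bond to carbon, easy to stretch. It argued that the trifluoroacetyl group on C4 should stabilize charge separation at the saddle point. Both features were expected to ease the barrier. For the balance, the forecaster judged the new double bond between carbon and sulfur to be weak. It expected only a mild gain from the exchange of bonds. Conjugation with the neighbouring ketone and a strong new carbon-carbon bond should still have made the step run downhill.

How high is the barrier, then? Unless something else is named, an energy here is an electronic energy at ωB97M-V/def2-TZVP on geometries from B3LYP-D3(BJ)/def2-SVP in the gas phase, and a barrier is counted from the reactant at its lowest located minimum. The calculation gives a barrier of 21.1 kcal/mol in electronic energy above the reactant at its lowest located minimum at ωB97M-V/def2-TZVP//B3LYP-D3(BJ)/def2-SVP in the gas phase. The blind forecast of 25.0 kcal/mol for the barrier in electronic energy above the reactant at its lowest located minimum at ωB97M-V/def2-TZVP//B3LYP-D3(BJ)/def2-SVP in the gas phase was 3.9 kcal/mol too high.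

What does the kind of energy do to that number? Next comes a barrier of 21.0 kcal/mol in electronic energy with zero-point energy above the reactant at its lowest located minimum at ωB97M-V/def2-TZVP//B3LYP-D3(BJ)/def2-SVP in the gas phase. Enthalpy brings a barrier of 20.4 kcal/mol in enthalpy above the reactant at its lowest located minimum at ωB97M-V/def2-TZVP//B3LYP-D3(BJ)/def2-SVP in the gas phase. Free energy then stands at a barrier of 21.8 kcal/mol in free energy (harmonic, 1 atm) above the reactant at its lowest located minimum at ωB97M-V/def2-TZVP//B3LYP-D3(BJ)/def2-SVP in the gas phase. Going from electronic energy to free energy (harmonic, 1 atm) at B3LYP-D3(BJ)/def2-SVP in the gas phase moves the barrier, counted from the reactant at its lowest located minimum, by 0.7 kcal/mol, which counts as about the same.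

The treatment of low modes after Grimme gives each vibration an entropy between that of a harmonic oscillator and that of a free rotor, closer to the rotor the softer the vibration, while zero-point energy and enthalpy stay harmonic. This treatment yields a barrier of 21.7 kcal/mol in free energy (low modes after Grimme, 1 atm) above the reactant at its lowest located minimum at ωB97M-V/def2-TZVP//B3LYP-D3(BJ)/def2-SVP in the gas phase. The standard state comes last, with a barrier of 21.8 kcal/mol in free energy (harmonic, 1 M) above the reactant at its lowest located minimum at ωB97M-V/def2-TZVP//B3LYP-D3(BJ)/def2-SVP in the gas phase. Its low-mode counterpart is a barrier of 21.7 kcal/mol in free energy (low modes after Grimme, 1 M) above the reactant at its lowest located minimum at ωB97M-V/def2-TZVP//B3LYP-D3(BJ)/def2-SVP in the gas phase.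

From where is the climb counted? The minimum at the reactant end of the path is a starting point of its own, with a barrier of 18.8 kcal/mol in electronic energy above the minimum at the reactant end of the path at ωB97M-V/def2-TZVP//B3LYP-D3(BJ)/def2-SVP in the gas phase.

Where does the step lead? The path ends with a reaction energy of -0.7 kcal/mol in electronic energy between the minima at the two ends of the path at ωB97M-V/def2-TZVP//B3LYP-D3(BJ)/def2-SVP in the gas phase. The geometry method has a reaction energy of -2.8 kcal/mol in electronic energy between the minima at the two ends of the path at B3LYP-D3(BJ)/def2-SVP in the gas phase. The balance shows a reaction energy of 0.1 kcal/mol in electronic energy between the separate, relaxed molecules of the two sides at ωB97M-V/def2-TZVP//B3LYP-D3(BJ)/def2-SVP in the gas phase. The blind forecast of -7.0 kcal/mol for the reaction energy in electronic energy between the separate, relaxed molecules of the two sides at ωB97M-V/def2-TZVP//B3LYP-D3(BJ)/def2-SVP in the gas phase was 7.1 kcal/mol too low.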